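In the ketone `[O:7]=[C:8]1[C@H:1]2CC[C@@H:5]1[C:2](Cl)=[C:4]2c1ccco1`, the carbonyl carbon C8 is a one-atom bridge between C1 and C5, two ring carbons that each carry one hydrogen. C4, bonded to C1, bears a furyl ring. C2, bonded to C5, bears a chlorine atom, and C2 and C4 share the double bond of the alkene. Two methylene carbons complete the other link between C1 and C5.

The step as drawn runs `Cl[C:2]1=[C:4](c2ccco2)[C@@H:1]2CC[C@H:5]1[C:8]2=[O:7]>>[O+:7]#[C-:8].Cl[C:2]1=[CH:5]CC[CH:1]=[C:4]1c1ccco1`. The step drawn here, read from left to right, is a cheletropic loss of carbon monoxide from a cyclic ketone to a diene. C1-C8 breaks and C5-C8 breaks; C5-C2 rises to a double bond, C4-C1 rises to a double bond, C8-O7 rises to a triple bond, and C2-C4 drops to a single bond. The products are `[C-]#[O+]` and the diene `ClC1=CCCC=C1c1ccco1`, a six-membered ring that keeps the chlorine atom and the furyl ring.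

From these structures the forecaster expected an easy step. It reasoned that the one-atom bridge holds C8 at a tight angle and that this distortion is released as the bridge departs. The forecaster pictured a cyclic transition state in which the breaking bonds would feed smoothly into the alkene pi system. The furyl ring should extend the new diene and should ease the climb relative to the bare parent. For the overall energy, the forecaster reasoned that the released bridge, the conjugated diene and carbon monoxide would outweigh the two carbon-carbon bonds lost. It expected the step to run downhill.

The height of the climb comes first. Barriers are counted from the reactant at its lowest located minimum; unless something else is named they are given in electronic energy, in the gas phase, at ωB97M-V/def2-TZVP//B3LYP-D3(BJ)/def2-SVP. The calculation finds a barrier of 39.9 kcal/mol in electronic energy above the reactant at its lowest located minimum at ωB97M-V/def2-TZVP//B3LYP-D3(BJ)/def2-SVP in the gas phase for this step. The blind forecast of 28.0 kcal/mol for the barrier in electronic energy above the reactant at its lowest located minimum at ωB97M-V/def2-TZVP//B3LYP-D3(BJ)/def2-SVP in the gas phase was 11.9 kcal/mol too low.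

Now the method applied to those structures. Keeping the structures of the saddle point and of the minima on both sides as B3LYP-D3(BJ)/def2-SVP gave them, the barrier in electronic energy above the reactant at its lowest located minimum in the gas phase is 36.6 kcal/mol at B3LYP-D3(BJ)/def2-SVP, 38.3 kcal/mol at M06-2X/6-31G(d), 41.3 kcal/mol at PBE0-D3(BJ)/def2-TZVP, 44.7 kcal/mol at ωB97X-D/def2-SVP and 39.9 kcal/mol at ωB97M-V/def2-TZVP. Going from B3LYP-D3(BJ)/def2-SVP to M06-2X/6-31G(d)//B3LYP-D3(BJ)/def2-SVP, in electronic energy in the gas phase, raises the barrier, counted from the reactant at its lowest located minimum, by 1.7 kcal/mol. Likewise, going from B3LYP-D3(BJ)/def2-SVP to PBE0-D3(BJ)/def2-TZVP//B3LYP-D3(BJ)/def2-SVP, in electronic energy in the gas phase, raises the barrier, counted from the reactant at its lowest located minimum, by 4.8 kcal/mol. Again on those geometries, going from B3LYP-D3(BJ)/def2-SVP to ωB97X-D/def2-SVP//B3LYP-D3(BJ)/def2-SVP, in electronic energy in the gas phase, raises the barrier, counted from the reactant at its lowest located minimum, by 8.1 kcal/mol.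

The medium comes last. Going from the gas phase to a conductor-like polarizable continuum model of acetonitrile at B3LYP-D3(BJ)/def2-SVP, in electronic energy, raises the barrier, counted from the reactant at its lowest located minimum, by 1.4 kcal/mol. In turn, going from the gas phase to the SMD (solvation model based on density) continuum model of acetonitrile at B3LYP-D3(BJ)/def2-SVP, in electronic energy, raises the barrier, counted from the reactant at its lowest located minimum, by 2.6 kcal/mol. Turning to the other solvent, going from the gas phase to a conductor-like polarizable continuum model of toluene at B3LYP-D3(BJ)/def2-SVP, in electronic energy, moves the barrier, counted from the reactant at its lowest located minimum, by 0.8 kcal/mol, which counts as about the same. Finally, going from the gas phase to the SMD (solvation model based on density) continuum model of toluene at B3LYP-D3(BJ)/def2-SVP, in electronic energy, raises the barrier, counted from the reactant at its lowest located minimum, by 2.0 kcal/mol.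

The step ends at the diene and carbon monoxide. It has an 8.3 kcal/mol reaction energy in electronic energy between the minima at the two ends of the path at ωB97M-V/def2-TZVP//B3LYP-D3(BJ)/def2-SVP in the gas phase. It also has a 10.8 kcal/mol reaction energy in electronic energy between the minima at the two ends of the path at B3LYP-D3(BJ)/def2-SVP in the gas phase. The calculation adds a 10.8 kcal/mol reaction energy in electronic energy between the separate, relaxed molecules of the two sides at ωB97M-V/def2-TZVP//B3LYP-D3(BJ)/def2-SVP in the gas phase. The blind forecast of -13.0 kcal/mol for the reaction energy in electronic energy between the separate, relaxed molecules of the two sides at ωB97M-V/def2-TZVP//B3LYP-D3(BJ)/def2-SVP in the gas phase was 23.8 kcal/mol too low.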